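Groups come first in `CCC(=O)/[CH:3]=[CH:8]/[CH2:4][Se@:6](C)=[O:7]>>CCC(=O)[C@@H:3]([CH:8]=[CH2:4])[O:7][Se:6]C`: on the left, C3 carries one hydrogen and the carbonyl carbon of an ethyl ketone, and a double bond joins it to C8. The step drawn here, read from left to right, is a [2,3]-sigmatropic rearrangement of an allylic sulfoxide or selenoxide (the Mislow-Evans type). C8 carries one hydrogen and is bonded to the methylene carbon C4. The alkene is drawn trans, with the ketone on C3 and the methylene carbon on C8 on opposite sides of the double bond. C4 is bonded to the selenium atom Se6. Se6 carries a methyl group, is drawn with a double bond to the oxygen O7, and has a stereo mark of its own. The reactant is an open chain with no ring. The carbons C3, C8 and C4 make up the allyl unit, with selenium on one end of it and the ketone on the other. Five bonds change in this one step. The bond C3-O7 forms and the bond C4-Se6 breaks. C8-C4 rises to a double bond, while C3-C8 and Se6-O7 each drop to a single bond. At the saddle point, the reacting atoms C3, C8, C4, Se6 and O7 form a ring of five atoms, and the ketone's carbonyl group is s-cis to the reacting double bond C3-C8. The product is again an open chain. C3 now bears O7, the ketone, one hydrogen and a vinyl group made of C8 and C4, and the stereo mark now stands on C3. O7 links C3 to Se6, which still bears its methyl group. Geometries from B3LYP-D3(BJ)/def2-SVP; on them electronic energies in the gas phase, barriers from the reactant at its lowest located minimum. The barrier of this step: 10.3 kcal/mol at B3LYP/def2-SVP; 9.3 kcal/mol at B3LYP-D3(BJ)/def2-SVP; the move, -1.0 kcal/mol. The class's own record, 99 steps computed alike: a median move of -0.8 kcal/mol, eight of ten from -1.5 kcal/mol to +0.1 kcal/mol: this step lies inside that span. What to allow for on a next step of this class computed alike: 0.9 kcal/mol around the barrier at B3LYP/def2-SVP with the class's median added, as in eight of ten or more of these steps. For this step the sum is 9.5 kcal/mol and the barrier at B3LYP-D3(BJ)/def2-SVP 9.3 kcal/mol: 0.2 kcal/mol apart, within the allowance; taken as it is, the barrier at B3LYP/def2-SVP misses that at B3LYP-D3(BJ)/def2-SVP by 1.0 kcal/mol; this step is itself among the 99 steps counted. With the geometries unchanged, a better level, ωB97M-V/def2-TZVP, gives this step a barrier of 18.5 kcal/mol.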